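Step to work through, as drawn: `CCC[CH2:6][OH:8].Clc1cccc([N:2]=[CH2:7])c1>>CCC[CH:6]=[O:8].Clc1cccc([NH:2][CH3:7])c1`.

The forecaster pictured H6 going from C6 to C7 as a hydride and H8 going from O8 to N2 as a proton, both in one coupled event. The step drawn here, read from left to right, is an uncatalysed transfer of two hydrogens from an alcohol to an imine. Partner A is `CCC[CH2:6][OH:8]`, which bears H6, H8, C6 and O8, and partner B is `[CH2:7]=[N:2]c1cccc(Cl)c1`, which bears N2 and C7. In partner A, C6 carries O8 and H6, and H8 is on O8. In partner B, C7 is doubly bonded to N2, and N2 is bonded to the aryl ring, which has a chlorine meta to N2. As drawn, H6-C7 and H8-N2 form, H6-C6 and O8-H8 break, C6-O8 rises to a double bond and C7-N2 drops to a single bond.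

The forecaster reasoned that C6-O8 gaining double-bond character would make O8 acidic enough to release H8. Likewise H6 arriving at C7 should make N2 basic enough to accept it. With no metal or acid present to polarize the imine, a neutral cyclic transfer of this kind should be costly. The forecaster argued that a carbon-hydrogen bond would be breaking with its replacement only partly formed. Bringing two molecules into one ordered ring should add an entropy cost on top of the electronic one. From these two costs the forecaster reasoned its way to a figure for the free-energy barrier.

The hydride move should be the hard part, and the forecaster judged it to be partway complete with H6-C6 clearly stretched. The proton move should be the easier part, so O8-H8 should be stretched but still short. The forecaster concluded that both transfers would be partway along and that the transition state would lie central between reactant and product.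

Now the calculation. What follows is free energy (low modes after Grimme, 1 atm) at ωB97M-V/def2-TZVP on geometries from B3LYP-D3(BJ)/def2-SVP in the gas phase, with each barrier counted from the separated molecules, wherever nothing else is named. The climb comes out as a barrier that comes to 36.9 kcal/mol above the separated molecules, in free energy (low modes after Grimme, 1 atm) at ωB97M-V/def2-TZVP//B3LYP-D3(BJ)/def2-SVP in the gas phase. The blind forecast of 37.0 kcal/mol for the barrier in free energy (low modes after Grimme, 1 atm) above the separated molecules at ωB97M-V/def2-TZVP//B3LYP-D3(BJ)/def2-SVP in the gas phase came out 0.1 kcal/mol too high, which counts as a hit. The overall step comes with a reaction energy that comes to -13.8 kcal/mol between the separate, relaxed molecules of the two sides, in free energy (low modes after Grimme, 1 atm) at ωB97M-V/def2-TZVP//B3LYP-D3(BJ)/def2-SVP in the gas phase.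

Frontier orbitals of the two partners next: the gap from the HOMO of partner B to the LUMO of partner A at B3LYP-D3(BJ)/def2-SVP, 7.8 eV, is larger than the gap from the HOMO of partner A to the LUMO of partner B at B3LYP-D3(BJ)/def2-SVP, 5.8 eV.

The saddle point has a single imaginary frequency of 1396i cm-1, and the path runs in one stage. On the carbon side of the breaking pair, the structures show H6-C6 at 1.11 Å at the reactant end of the path and H6-C6 at 1.28 Å at the transition state. The forecast of 1.38 Å for H6-C6 came out 0.10 Å too long, which counts as a hit. The oxygen side has O8-H8 at 0.98 Å at the reactant end of the path and O8-H8 at 1.27 Å at the transition state. The forecast of 1.15 Å for O8-H8 came out 0.12 Å too short. The forming pair shows H6-C7 at 1.49 Å and H8-N2 at 1.20 Å. At the other end of the path come H6-C7 at 1.11 Å at the product end of the path and H8-N2 at 1.02 Å.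

Now the electrons. By bond order is meant the Wiberg bond order in the IAO basis, by charge the IAO charge, at B3LYP-D3(BJ)/def2-SVP. For the charges, the alcohol carbon shows C6 with a charge of -0.02 e at the reactant end of the path and C6 with a charge of 0.09 e at the transition state. The imine carbon shows C7 with a charge of -0.08 e at the reactant end of the path and C7 with a charge of -0.13 e at the transition state. On the hydrogens' bonds at the saddle point, the bond order of H6-C6 at the transition state, 0.57, is larger than that of O8-H8, 0.37. On the forming pair, the bond order of H6-C7 at the transition state, 0.36, is smaller than that of H8-N2, 0.52. The two heavy-atom bonds show a bond order of 1.26 for C6-O8 at the transition state and a bond order of 1.40 for C7-N2.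

What moves in the imaginary mode? O8-H8 makes up 38% of the stretching of the four forming and breaking bonds in the imaginary mode, and H8-N2 makes up 29% of the stretching of the four forming and breaking bonds in the imaginary mode. For the carbon ends, H6-C6 makes up 16% of the stretching of the four forming and breaking bonds in the imaginary mode, and H6-C7 makes up 17% of the stretching of the four forming and breaking bonds in the imaginary mode.

How far along is each bond? H6-C6 has made 40% of its change in bond order at the transition state, and H6-C7 has made 38% of its change in bond order. On the other hydrogen, O8-H8 has made 56% of its change in bond order, and H8-N2 has made 55% of its change in bond order. On average the four forming and breaking bonds stand at 47% of their change in bond order. The blind forecast that the transition state would be central holds: the transition state is central.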